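What does it cost to make the one new carbon-carbon bond in this step? Drawn with labels, the step is `c12c(Nc3cc([N+]([O-])=O)c([c:5]c3)OC[CH:2]=[CH2:1])nc(nc1nccc2)-c1cc(ccc1)OC>>O=[N+]([O-])c1cc(Nc2c3cccnc3nc(n2)-c2cccc(OC)c2)c[c:5]2c1OC[CH:2][CH2:1]2`. Read left to right, the step is a six-membered ring closure by an aryl radical on an allyl group.

In the reactant, C5 is a ring carbon with no hydrogen drawn on it, and the radical is marked there. One ring neighbour of C5 carries the oxygen that bears the allyl group, and the nitro group stands on the next ring carbon beyond that one. From the oxygen, a methylene group leads to C2, which is double-bonded to the terminal carbon C1. Comparing the two sides, C1-C5 forms, C1-C2 turns into a single bond, and no bond is drawn as breaking. In the product the radical is drawn on C2, inside the new ring.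

Two structural questions are open. How long is the new bond at the saddle point? And how far has C1-C2 changed there? The optimised structures give C1-C2 of length 1.32 Å at the path's reactant end. Beside that stand C1-C5 at 2.34 Å at the saddle point, with C1-C2 of length 1.34 Å at the saddle point. The new ring carries C1-C5 measuring 1.51 Å at the end of the path, along with C1-C2 of length 1.49 Å at the product end.

How large is the barrier, and where does the step finish in energy? For the energies, the scale is gas-phase electronic energy, from the reactant-side minimum. The origin of both energies and geometries is a neural network potential named OrbMol v2. This step has a 7.1 kcal/mol barrier. The same step also has a reaction energy that comes to -37.3 kcal/mol between the two end minima. The path was traced from one starting conformer. The potential approximates ωB97M-V/def2-TZVPD.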